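Which bonds have to be made and broken between the labelled atoms in `N[N:9](C[C:8](O)=[O:7])[CH:6]=O>>N[N:9]1C[C@@:8]1(O)[O:7][CH:6]=O`, and how high is the barrier of this step?

The steps of one class all share one pattern of changing bonds between the same elements; in this step a carbon-nitrogen bond forms, a carbon-oxygen bond forms, a carbon-nitrogen bond breaks and a carbon-oxygen double bond becomes a single bond; the members are steps that start from one molecule, taken from two public data sets and computed anew. For the class it counts which bonds change and which of them share an atom, nothing else in the molecule; no member has more than 9 non-hydrogen atoms.

Take the bonds by their labels. N9-C8 and C6-O7 are the new bonds, N9-C6 is lost, and C8-O7 drops to a single bond. The reactant is an open chain in which N9 carries three groups: an amino group, the formyl group whose carbon is C6, and a methylene group. That methylene carbon is joined to C8, the carbon of a carboxylic acid group, which bears a hydroxyl group and the doubly bonded O7. C6 bears one hydrogen and a doubly bonded oxygen. The four reacting atoms are two bonded pairs in the reactant, N9 with C6 and C8 with O7, linked through the methylene carbon. No atom of either structure carries a formal charge. At the saddle point N9, C8, O7 and C6 form a ring of four atoms. What is new in the product is a three-membered ring of N9, the methylene carbon and C8, and a formate ester group, in which O7 links C8 to C6. C8 is drawn as a stereocentre, bearing the hydroxyl group and O7.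

The two barriers are taken from the minimum at the reactant end of the path; one level serves throughout, B3LYP-D3(BJ)/def2-SVP in the gas phase, for geometries and harmonic frequencies too; in this class one molecule passes through the saddle point. Vibrations keep half a quantum each even at absolute zero: the zero-point energy; its change on the way to the saddle point goes into the barrier. -1.6 kcal/mol: that is the correction of this step, whose barrier is 75.0 kcal/mol in electronic energy and 73.4 kcal/mol with zero-point energy. 104 steps of the class are counted: their median correction is -1.8 kcal/mol, and four of five run from -3.2 kcal/mol to -0.8 kcal/mol; this step's correction lies inside that range. The rule to carry over: electronic barrier less 1.8 kcal/mol gives the barrier with zero-point energy, within 1.4 kcal/mol for at least four in five counted steps. On this step the rule predicts 73.2 kcal/mol, the calculation finds 73.4 kcal/mol, 0.2 kcal/mol away, inside the margin.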